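What happens to the atoms in this step, and how far does its barrier depend on the kind of calculation: `OC(O[CH2:6]O)[CH:8]=[O:9]>>OC1O[CH:6](O)[CH:8]1[OH:9]`?

Two bonds have to be made, C6-C8 and O9-H6, one has to be broken, C6-H6, and C8-O9 drops to a single bond. Its class: steps of two public data sets, computed anew, in which bonds between the same elements form, break and change their order in the same pattern.

Take the reactant from its aldehyde end. C8 carries one hydrogen and is double-bonded to O9. C8 is also attached to an unlabelled carbon, which bears a hydroxyl group, one hydrogen and an ether oxygen. That ether oxygen leads on to C6 at the far end of the open chain. C6 bears a second hydroxyl group and two hydrogens, and one of those two hydrogens is H6.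

Read along the chain, C6 and C8 are separated by the ether oxygen and the unlabelled carbon, so a bond between them closes a ring. H6 has to travel from C6 to O9, and C6 takes C8 as its new neighbour in the same step. At the saddle point the reacting atoms form a ring of four atoms. The hydroxyl groups on C6 and on the unlabelled carbon keep their bonds, and so does the hydrogen on C8.

The product is a saturated ring of four atoms: C6, C8, the ether oxygen and the unlabelled carbon. C6 now bears one hydrogen beside its hydroxyl group, and C8 has a new hydroxyl group made of O9 and the former H6.

Both barriers are electronic energies in the gas phase, counted from the minimum at the reactant end of the path, on geometries from B3LYP-D3(BJ)/def2-SVP. This step's barrier is 88.1 kcal/mol at M06-2X/def2-TZVP and 86.8 kcal/mol at ωB97M-V/def2-TZVP: it moves by -1.3 kcal/mol. Over 95 steps of the class, computed alike, that change has a median of -0.4 kcal/mol; its middle eight tenths run from -1.8 kcal/mol to +0.6 kcal/mol: this step lies inside that span. Between M06-2X/def2-TZVP and ωB97M-V/def2-TZVP the class's median move is small, -0.4 kcal/mol: on a next step of this class computed alike it is the allowance that counts: 1.4 kcal/mol around the barrier at M06-2X/def2-TZVP with the median added, as in eight of ten or more of these steps. On this step itself 88.1 kcal/mol with the median added gives 87.7 kcal/mol, 0.9 kcal/mol from the 86.8 kcal/mol at ωB97M-V/def2-TZVP: within that allowance; with nothing added the two barriers lie 1.3 kcal/mol apart; this step is one of the 95 steps counted.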